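`CS(=O)(=O)[N:1]=[N+:6]=[N-:2].C[CH:5]=[CH2:3]`

Question: what does the group on C5 do to the ring closure between a sulfonyl azide and an alkene, when that group is methyl in one reaction and nitro in the other?

The single change is that group: the alkene is `C=CC` in the methyl member and `C=C[N+](=O)[O-]` in the nitro member, and the azide `CS(=O)(=O)N=[N+]=[N-]` stays as it is. With labels on the reacting atoms, the methyl member reads `CS(=O)(=O)[N:1]=[N+:6]=[N-:2].C[CH:5]=[CH2:3]>>CS(=O)(=O)[N:1]1[N:6]=[N:2][C@H:5](C)[CH2:3]1` and the nitro member reads `CS(=O)(=O)[N:1]=[N+:6]=[N-:2].O=[N+]([O-])[CH:5]=[CH2:3]>>CS(=O)(=O)[N:1]1[N:6]=[N:2][C@H:5]([N+](=O)[O-])[CH2:3]1`.

The drawings give the bonds. N1, the nitrogen that carries the sulfonyl group, bonds to the methylene end C3, and the terminal nitrogen N2 bonds to C5. Two bonds form, N1-C3 and N2-C5, and a ring of five atoms closes: N1, N6, N2, C5 and C3. C3-C5 drops to a single bond, and so does N1-N6. The varied group therefore sits directly on an atom that gains a bond, and C3 is the next atom along.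

Three things are open. How high is the barrier in each member? What happens at the transition state to the bond at the substituted carbon, and to the bond at its neighbour? Where does the step end?

Start with the barrier. Unless something else is named, an energy here is an electronic energy at ωB97M-V/def2-TZVP on geometries from B3LYP-D3(BJ)/def2-SVP in the gas phase and a barrier is counted from the separated molecules. In the calculation, going from the methyl member to the nitro member lowers the barrier in electronic energy above the separated molecules at ωB97M-V/def2-TZVP//B3LYP-D3(BJ)/def2-SVP in the gas phase by 2.6 kcal/mol, from 19.4 kcal/mol to 16.8 kcal/mol. The geometry calculations carry barriers of their own, and the barrier in electronic energy above the separated molecules at B3LYP-D3(BJ)/def2-SVP in the gas phase for the methyl member, 12.7 kcal/mol, is higher than that for the nitro member, 9.6 kcal/mol.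

Now the transition state of each member, one bond at a time. The group stands on C5. The bond to start from is N2-C5, the one that forms at that carbon. In the optimised structures, N2-C5 at the transition state of the methyl member, 2.15 Å, is shorter than that bond at the transition state of the nitro member, 2.24 Å. Then comes N1-C3, at the carbon that carries only hydrogens. For this bond, N1-C3 at the transition state of the methyl member, 2.18 Å, is longer than that bond at the transition state of the nitro member, 2.01 Å.

What do the two bonds look like within each member? For the methyl member, N1-C3 at the transition state of the methyl member, 2.18 Å, and N2-C5, 2.15 Å, are about the same. For the nitro member, N1-C3 at the transition state of the nitro member, 2.01 Å, is shorter than N2-C5, 2.24 Å.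

How evenly do the two bonds change, and how far have they come? Bond orders are Wiberg bond orders in the IAO basis, at B3LYP-D3(BJ)/def2-SVP. On evenness, the synchronicity at the transition state of the methyl member, 0.96, is larger than that at the transition state of the nitro member, 0.85. On progress, the mean share of their change in bond order that the two forming bonds have made at the transition state of the methyl member, 35%, and that at the transition state of the nitro member, 37%, are about the same, and the transition state is early in both members.

Where does the step end? Each member ends in its ring as drawn, and the computed result is that the reaction energy in electronic energy between the separate, relaxed molecules of the two sides at ωB97M-V/def2-TZVP//B3LYP-D3(BJ)/def2-SVP in the gas phase for the nitro member, -26.5 kcal/mol, is higher than that for the methyl member, -31.4 kcal/mol.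

And in this pair, how does the barrier go with the N2-C5 distance at the transition state?

In this pair the lower barrier in electronic energy above the separated molecules at ωB97M-V/def2-TZVP//B3LYP-D3(BJ)/def2-SVP in the gas phase goes with the longer N2-C5 distance at the transition state.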